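A phenyl ring and a furan ring stand on the reacting chain in `c1ccc([C:6]#[N+:9][N-:3][C:8](c2ccoc2)=[CH2:5])cc1>>c1ccc([C:6]2=[N:9][N:3]=[C:8](c3ccoc3)[CH2:5]2)cc1`. As drawn, from left to right, this step is a 1,5-electrocyclisation of an N-vinyl nitrile imine.

Take the reactant atom by atom. C6 carries the phenyl ring and has a triple bond to N9. N9 bears the formal plus charge and is joined by a single bond to N3, which bears the formal minus charge. N3 is in turn bonded to C8. C8 carries the furan ring, attached through a ring carbon that does not touch the ring oxygen, and has a double bond to C5. C5 is a methylene end with two hydrogens and no other group. The chain runs over five atoms, C6, N9, N3, C8 and C5, with a phenyl-bearing carbon at one end and a bare methylene carbon at the other. Neither the phenyl ring nor the furan ring has a bond that changes in this step.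

The new bond is C6-C5, which forms and joins the two ends of the chain. N3-C8 rises to a double bond. C8-C5 drops to a single bond. C6-N9, triple as drawn in the reactant, is a double bond on the right of the arrow.

The product is a neutral molecule with a new five-membered ring of three carbons and two adjacent nitrogens. C6 now bears the phenyl ring, C8 bears the furan ring, and C5 is the ring methylene between them.

Counted from the reactant at its lowest located minimum: electronic energies, gas phase, geometries from B3LYP-D3(BJ)/def2-SVP throughout. From B3LYP/def2-SVP to B3LYP-D3(BJ)/def2-SVP this step's barrier goes from 18.3 kcal/mol to 16.5 kcal/mol: by -1.8 kcal/mol. That move has a median of -1.5 kcal/mol in its class (100 steps computed alike) and runs from -2.0 kcal/mol to -0.7 kcal/mol in eight of ten: this step lies inside that span. The barrier at B3LYP/def2-SVP with the class's median added came within 0.8 kcal/mol of the barrier at B3LYP-D3(BJ)/def2-SVP in eight of ten or more of these steps: allow for as much on a next step of the class. This step's own sum, 16.8 kcal/mol, misses its barrier at B3LYP-D3(BJ)/def2-SVP by 0.3 kcal/mol: within the allowance; without the median added the miss is 1.8 kcal/mol; this step is one of the 100 steps counted.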